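The bonds to be made and broken in `c1ccc(C(c2ccccc2)[S@H+:7][SiH2-:9])cc1>>c1ccc(C(c2ccccc2)[S:7][SiH3:9])cc1` are Si9-H7, which forms, and S7-H7, which breaks.

The step drawn here, read from left to right, is a shift of a hydrogen from sulfur to silicon in the Lewis adduct of a silylene with a single thiol molecule, the second half of the insertion into the S-H bond, computed in the gas phase.

The reactant, `[SiH2-:9][SH+:7]C(c1ccccc1)c1ccccc1`, carries a formal positive charge on S7 and a formal negative charge on Si9, and the molecule as a whole is neutral. S7 has three neighbours in this structure: H7, Si9 and a carbon outside the labelled set. That carbon bears two phenyl rings and one hydrogen atom, which makes up a diphenylmethyl group, and each phenyl ring is a six-membered ring of carbon atoms. Si9 also has three neighbours: S7 and two hydrogen atoms that carry no label. Three bonds and a negative charge leave Si9 one lone pair in the Lewis drawing, and three bonds and a positive charge leave S7 one lone pair as well. The atom that receives H7 is thus the negatively charged end of the drawn reactant, and the atom that gives it up is the positively charged end. The product, `[SiH3:9][S:7]C(c1ccccc1)c1ccccc1`, has no formal charges. S7 has two neighbours there, Si9 and the diphenylmethyl carbon, and two lone pairs in the Lewis drawing. Si9 has four neighbours there: S7 and three hydrogen atoms, among them the former H7.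

Every barrier is taken from the reactant at its lowest located minimum; nothing was optimised in a solvent model: the gas-phase geometries are kept, and the energy in such a model is computed on them as they are; one level serves throughout, B3LYP-D3(BJ)/def2-SVP, and the energies are electronic. In the gas phase this step's barrier is 16.0 kcal/mol; in a conductor-like polarizable continuum model of acetonitrile it is 20.2 kcal/mol: the change of medium shifts the barrier by +4.2 kcal/mol. Taking the 141 counted steps of the class together, eight of ten shifts lie from +2.8 kcal/mol to +4.6 kcal/mol, around a median of +3.7 kcal/mol; this step does not belong to those counted and lies within that span. Should a further step of the class come up, add 3.7 kcal/mol to its barrier in the gas phase to estimate the one in the conductor-like model of acetonitrile; the margin that goes with the estimate is 0.9 kcal/mol (so far does the span reach from its median); no error of a continuum model is in that margin, only the spread of the shift. Carried out on this step, the rule gives 16.0 kcal/mol plus 3.7 kcal/mol, that is 19.7 kcal/mol; in the conductor-like model of acetonitrile the calculation finds 20.2 kcal/mol, and that leaves 0.5 kcal/mol, inside the margin; had nothing been added, 4.2 kcal/mol would lie between the two.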